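`c1ccc([N+:9](=[CH2:5])[O-:2])cc1.Fc1cc(F)cc([C:8]#[CH:6])c1`

What stays the same in both reactions is the molecule `[CH:6]#[C:8]c1cc(F)cc(F)c1`, whose triple bond C8-C6 carries a fluorinated benzene ring on C8 and a hydrogen on C6. Also unchanged is the three-atom chain C5, N9, O2 that adds across this triple bond, with a methylene end at C5, a formal positive charge on N9 and a formal negative charge on O2. As drawn, C5-C8 and O2-C6 form, C5-N9 drops to a single bond, C8-C6 becomes a double bond, and a ring of five atoms closes. The phenyl member runs as `c1ccc([N+:9](=[CH2:5])[O-:2])cc1.Fc1cc(F)cc([C:8]#[CH:6])c1>>Fc1cc(F)cc([C:8]2=[CH:6][O:2][N:9](c3ccccc3)[CH2:5]2)c1`, the cyclopropyl member as `C1CC1[N+:9](=[CH2:5])[O-:2].Fc1cc(F)cc([C:8]#[CH:6])c1>>Fc1cc(F)cc([C:8]2=[CH:6][O:2][N:9](C3CC3)[CH2:5]2)c1`. One group differs: the group on N9 is phenyl in `[CH2:5]=[N+:9]([O-:2])c1ccccc1` and cyclopropyl in `[CH2:5]=[N+:9]([O-:2])C1CC1`. The varied group stands on N9, and N9 is bonded to C5 and O2, the two atoms of the chain that gain a new bond. What does this one change do to the barrier, how far have the new bonds come at the transition state, and where does each step end?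

Throughout, unless the sentence names something else, read every energy as electronic energy at ωB97M-V/def2-TZVP on geometries from B3LYP-D3(BJ)/def2-SVP in the gas phase and every barrier as measured from the separated molecules. In the calculation, going from the phenyl member to the cyclopropyl member raises the barrier in electronic energy above the separated molecules at ωB97M-V/def2-TZVP//B3LYP-D3(BJ)/def2-SVP in the gas phase by 3.6 kcal/mol, from 9.8 kcal/mol to 13.4 kcal/mol. The bond orders are of Wiberg's kind, in the IAO basis, at B3LYP-D3(BJ)/def2-SVP. The questions at the saddle point go to C5-C8 and O2-C6, the two new bonds at atoms of the chain bonded to N9 or to its neighbour. Which of them has come further with the phenyl group on N9? At the transition state of the phenyl member, O2-C6 and C5-C8 are about equally far along. And with the cyclopropyl group on N9? At the transition state of the cyclopropyl member, O2-C6 and C5-C8 are about equally far along. Where on the path does each saddle point stand? The transition state is early in both members. Set side by side, the two members are about the same in the mean share of their change in bond order that the two forming bonds have made, the share of its change in bond order that C5-C8 has made, the share of its change in bond order that O2-C6 has made and the synchronicity, all at the transition state. The products are `Fc1cc(F)cc(C2=CON(c3ccccc3)C2)c1` and `Fc1cc(F)cc(C2=CON(C3CC3)C2)c1`. At the end of the path, the reaction energy in electronic energy between the separate, relaxed molecules of the two sides at ωB97M-V/def2-TZVP//B3LYP-D3(BJ)/def2-SVP in the gas phase for the cyclopropyl member, -51.9 kcal/mol, is higher than that for the phenyl member, -54.0 kcal/mol. A second pair of barriers stands beside the first: the barrier in electronic energy above the separated molecules at B3LYP-D3(BJ)/def2-SVP in the gas phase for the cyclopropyl member, 9.3 kcal/mol, is higher than that for the phenyl member, 5.1 kcal/mol.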